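In `C[c:5]1[n:4][n:7][cH:11][n:10][n:1]1.CS[C:2](C)=[CH2:8]>>CS[C@:2]1(C)[C@@H:11]2[N:7]=[N:4][C@@:5](C)([N:1]=[N:10]2)[CH2:8]1`, what sits on the reacting atoms can be read off the drawing. C5 carries a methyl group and C11 a hydrogen; these are the two carbons of a six-membered ring with four nitrogens, N1 and N4 bonded to C5, N7 and N10 bonded to C11. On the other partner, C2 carries a methyl group and a methylthio group, while C8 is a methylene end.

The step drawn here, read from left to right, is a Diels-Alder reaction of an azine with an alkene.

What has to change? Two bonds form, C5-C8 and C11-C2, so a new ring bridge joins C5 to C11. C8-C2 drops to a single bond, as do C5-N1, C5-N4, N10-C11 and N7-C11, while N1-N10 and N4-N7 each rise to a double bond. The saddle point and the minima on both sides were optimised at B3LYP-D3(BJ)/def2-SVP in the gas phase, and every other level named below is a single point on those structures. So what has to be known about this step? How far does its barrier shift with each level, how high does it stand at each, and what reaction energy goes with each?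

Unless something else is named, an energy here is an electronic energy at B3LYP-D3(BJ)/def2-SVP in the gas phase, and a barrier is counted from the separated molecules.

What does the dispersion term do to the barrier? At B3LYP-D3(BJ)/def2-SVP, in electronic energy, the D3(BJ) dispersion term lowers the barrier, counted from the separated molecules, by 11.7 kcal/mol. What happens if the basis set changes and the functional stays? In the calculation, in electronic energy in the gas phase, the change from B3LYP-D3(BJ)/def2-SVP to B3LYP-D3(BJ)/def2-TZVP//B3LYP-D3(BJ)/def2-SVP raises the barrier, counted from the separated molecules, by 4.6 kcal/mol. And if functional and basis set both change? Here, in electronic energy in the gas phase, the change from B3LYP-D3(BJ)/def2-SVP to M06-2X/def2-TZVP//B3LYP-D3(BJ)/def2-SVP raises the barrier, counted from the separated molecules, by 5.4 kcal/mol. Two further levels remain, sharing one functional and differing in basis set. For the first of them, in electronic energy in the gas phase, the change from B3LYP-D3(BJ)/def2-SVP to ωB97X-D/6-311+G(d,p)//B3LYP-D3(BJ)/def2-SVP raises the barrier, counted from the separated molecules, by 4.8 kcal/mol. For the second, in electronic energy in the gas phase, the change from B3LYP-D3(BJ)/def2-SVP to ωB97X-D/def2-TZVP//B3LYP-D3(BJ)/def2-SVP raises the barrier, counted from the separated molecules, by 8.1 kcal/mol.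

Those are differences; how high does the barrier itself stand? Keeping the structures of the saddle point and of the minima on both sides as B3LYP-D3(BJ)/def2-SVP gave them, the barrier in electronic energy above the separated molecules in the gas phase is 10.3 kcal/mol at B3LYP-D3(BJ)/def2-SVP, 22.0 kcal/mol at B3LYP/def2-SVP, 14.9 kcal/mol at B3LYP-D3(BJ)/def2-TZVP, 15.7 kcal/mol at M06-2X/def2-TZVP, 15.1 kcal/mol at ωB97X-D/6-311+G(d,p) and 18.4 kcal/mol at ωB97X-D/def2-TZVP.

Now the reaction energies, level by level in the same order. The level of the geometry gives a -18.5 kcal/mol reaction energy in electronic energy between the separate, relaxed molecules of the two sides at B3LYP-D3(BJ)/def2-SVP in the gas phase. With the dispersion term removed, the calculation yields a -7.1 kcal/mol reaction energy in electronic energy between the separate, relaxed molecules of the two sides at B3LYP/def2-SVP//B3LYP-D3(BJ)/def2-SVP in the gas phase. The change of basis set brings a -12.3 kcal/mol reaction energy in electronic energy between the separate, relaxed molecules of the two sides at B3LYP-D3(BJ)/def2-TZVP//B3LYP-D3(BJ)/def2-SVP in the gas phase. Next in line stands a -18.0 kcal/mol reaction energy in electronic energy between the separate, relaxed molecules of the two sides at M06-2X/def2-TZVP//B3LYP-D3(BJ)/def2-SVP in the gas phase. The last two levels yield a -21.3 kcal/mol reaction energy in electronic energy between the separate, relaxed molecules of the two sides at ωB97X-D/6-311+G(d,p)//B3LYP-D3(BJ)/def2-SVP in the gas phase and a -17.3 kcal/mol reaction energy in electronic energy between the separate, relaxed molecules of the two sides at ωB97X-D/def2-TZVP//B3LYP-D3(BJ)/def2-SVP in the gas phase.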